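The question is what separates the two sides of the step `[N-:9]=[N+:5]=[O:7].CNC(=O)[CH:8]=[CH2:6]>>CNC(=O)[C@@H:8]1[N:9]=[N:5][O:7][CH2:6]1`, and what that separation comes to. In the alkene `CNC(=O)[CH:8]=[CH2:6]`, C8 carries the methylamide group and C6 is a methylene end. In `[N-:9]=[N+:5]=[O:7]`, a chain of three atoms, O7 is one terminus, N9 is the other with a formal negative charge, and N5 stands between them with a formal positive charge. As drawn, from left to right, this step is a 1,3-dipolar cycloaddition of nitrous oxide to an alkene. The product `CNC(=O)[C@@H:8]1[N:9]=[N:5][O:7][CH2:6]1` is a single neutral molecule holding a ring of five atoms, linked in the order C8, N9, N5, O7, C6. Two bonds are new on the product side: O7-C6 and N9-C8. The alkene carbon bearing the methylamide group takes the nitrogen terminus, and the methylene end takes the oxygen terminus. C6-C8 drops to a single bond, and O7-N5 drops to a single bond. The formal charges on N9 and N5 are gone. C8 is a stereocentre on the product side, drawn as a single configuration.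

Both reaction energies are taken between the separate, relaxed molecules of the two sides, the reactant side's energy being taken off the product side's; throughout this class two molecules become one; geometries, harmonic frequencies and energies are all computed at B3LYP-D3(BJ)/def2-SVP in the gas phase. This step's reaction energy is -8.3 kcal/mol in electronic energy and -4.8 kcal/mol with zero-point energy: a correction of +3.5 kcal/mol. The correction is a change in zero-point energy, the energy that every vibration keeps even at absolute zero: one molecule made from two has more vibrations than the two had together. For the 22,029 computed steps of whatever class in which two molecules become one, the largest with 28 non-hydrogen atoms, the corrections centre on a median of +4.5 kcal/mol, with four in five between +3.4 kcal/mol and +5.6 kcal/mol; a step of an unknown class can go by this: add 4.5 kcal/mol to its electronic reaction energy, give or take 1.1 kcal/mol. That margin comes from the classes counted, most of them cycloadditions, and holds less often outside them. In this one class 152 steps are counted: median correction +3.0 kcal/mol, four fifths of them between +2.5 kcal/mol and +3.4 kcal/mol; this step lies over that range. For a further step of the class: add 3.0 kcal/mol to its electronic reaction energy to obtain the one with zero-point energy; margin 0.5 kcal/mol, that range's farthest reach from its median; such a margin covers the correction alone and says nothing of how accurate either reaction energy is. The coarser rule, worked on this step, gives -3.8 kcal/mol where the calculation has -4.8 kcal/mol: 1.0 kcal/mol apart, inside the coarser rule's margin of 1.1 kcal/mol. The class's rule on this step: -8.3 kcal/mol plus 3.0 kcal/mol gives -5.3 kcal/mol, 0.5 kcal/mol from the computed -4.8 kcal/mol, inside the class's margin of 0.5 kcal/mol; here the class's rule comes nearer; since the class's margin is the longer side of the class's range, a step beyond the end nearer the median can still lie inside that margin.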